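In `COC(OC)/[N:9]=[C:6](\C)[N:8]=[N+:7]=[N-:5]` a dimethoxymethyl group sits on N9, while C6 carries a methyl group and an azide chain made up of N8, N7 and N5. The molecule on the other side is `COC(OC)[n:9]1[c:6](C)[n:8][n:7][n:5]1`.

The step drawn here, read from left to right, is an azide-tetrazole ring closure.

The left-hand molecule is an open chain. The central carbon of the dimethoxymethyl group carries two methoxy groups and one hydrogen, and a single bond joins it to N9. N9 is joined to C6 by a double bond, and C6 is joined to N8 by a single bond. The azide chain is drawn with double bonds between neighbours, a formal positive charge on N7 and a formal negative charge on the end atom, N5. The right-hand molecule has one five-membered ring of N9, C6, N8, N7 and N5, which is four nitrogens and one carbon, and it carries no formal charges. The new bond is N9-N5, which joins the imine nitrogen to the end nitrogen of the azide and closes the ring. No bond is drawn as broken, and no atom leaves. N9-C6, drawn double on the left, and C6-N8, drawn single on the left, are both ring bonds on the right.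

The geometries come from B3LYP-D3(BJ)/def2-SVP and stay the same at both levels; the energies are electronic, in the gas phase; reaction energies are differences between the reactant and the product, each at its lowest located minimum. From B3LYP/def2-SVP to B3LYP-D3(BJ)/def2-SVP this step's reaction energy goes from -13.5 kcal/mol to -14.1 kcal/mol; that is a shift of -0.6 kcal/mol. Over 401 counted steps of this class, the shift has a median of -0.8 kcal/mol, eight of ten from -1.2 kcal/mol to -0.3 kcal/mol; this step, one of those counted, lies inside that span. With a further step of this class in hand, the class's rule gives that step's reaction energy at B3LYP-D3(BJ)/def2-SVP as the one at B3LYP/def2-SVP less 0.8 kcal/mol, allowing 0.5 kcal/mol (how far that span reaches from its median); that margin is on the change of level alone. On this step: -13.5 kcal/mol less 0.8 kcal/mol gives -14.3 kcal/mol; the calculation at B3LYP-D3(BJ)/def2-SVP has -14.1 kcal/mol, 0.2 kcal/mol away, inside the margin.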